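When `C1=CC2(C=C1)CC2` meets `CCOCC=O`, which transition state has the lower barrier, the endo one or the exo one? The reaction as drawn is `C1CC12[CH:4]=[CH:7][CH:9]=[CH:1]2.CCOC[CH:5]=[O:8]>>CCOC[C@@H:5]1[C@@H:4]2C3(CC3)[C@@H:1]([CH:9]=[CH:7]2)[O:8]1`. The diene is a five-membered ring with its double bonds at C4-C7 and C9-C1. The remaining ring atom is a spiro carbon, bonded to both C4 and C1 and shared with a three-membered ring. The aldehyde has its carbonyl group at C5 and O8, and C5 also bears a methylene group that carries the ethoxy group.

Reading across the arrow, two bonds form, C4-C5 and C1-O8, and no bond is drawn as breaking. C5-O8 drops to a single bond, C4-C7 and C9-C1 drop to single bonds, and C7-C9 rises to a double bond. The new ring holds C4, C7, C9, C1, O8 and C5, six atoms in all, and the spiro carbon spans it as a one-atom bridge between C4 and C1. The three-membered ring and the ethoxy chain pass through unchanged.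

The fork therefore lies in the names of the paths and not in their bonds. The exo path ends in `CCOC[C@H:5]1[O:8][C@@H:1]2[CH:9]=[CH:7][C@H:4]1C21CC1`, the endo path in `CCOC[C@H:5]1[O:8][C@H:1]2[CH:9]=[CH:7][C@@H:4]1C21CC1`. Both products have the same atoms joined in the same way; as drawn, they differ at C1 and C4 relative to C5. At each transition state the reacting atoms form a ring of six atoms, exo on the one path and endo on the other. Three questions are open. How far has each new bond come at each saddle point? How high is each barrier? What distinguishes the two transition states and the two products?

By bond order is meant the Wiberg bond order in the IAO basis, by charge the IAO charge, at B3LYP-D3(BJ)/def2-SVP. Take the exo path to its saddle point: at the exo transition state, C1-O8 is less advanced than C4-C5. Now the endo path, with the same two bonds in view: at the endo transition state, C1-O8 is less advanced than C4-C5.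

Next come the heights of the two saddle points. Here the level is ωB97M-V/def2-TZVP//B3LYP-D3(BJ)/def2-SVP in the gas phase, energies are told in electronic energy and a barrier is measured from the separated molecules, save where something else is named. In the calculation, from the endo path to the exo path the barrier in electronic energy above the separated molecules at ωB97M-V/def2-TZVP//B3LYP-D3(BJ)/def2-SVP in the gas phase goes up by 2.3 kcal/mol, from 20.7 kcal/mol to 23.0 kcal/mol. The endo path is favoured over the exo path, of the paths computed.

What, then, distinguishes the two transition states? The first place to look is the pair of new bonds and the four atoms at their ends: the two paths are about the same in the C4-C5 distance, the C1-O8 distance, the charge on C4, the charge on C1, the charge on C5 and the charge on O8, all at the transition state. Where does each saddle point lie along its path? The transition state is central in both paths.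

How do the two products stand against the separated starting molecules? For the two ends of the paths, the reaction energy in electronic energy between the separate, relaxed molecules of the two sides at ωB97M-V/def2-TZVP//B3LYP-D3(BJ)/def2-SVP in the gas phase on the exo path, -8.4 kcal/mol, is higher than that on the endo path, -9.8 kcal/mol. One further comparison of the two saddle points remains: the barrier in electronic energy above the separated molecules at B3LYP-D3(BJ)/def2-SVP in the gas phase on the endo path, 16.7 kcal/mol, is lower than that on the exo path, 18.5 kcal/mol.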